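Let me start with what the forecaster could see, and what not. It saw the structures, the bonds that change, the level, the medium and what was asked. It saw no number of the calculation. I take the same drawing and nothing else for now: `c1ccc([C:1]#[N+:5][S-:6])cc1.c1coc([CH:7]=[CH2:3])c1>>c1ccc([C:1]2=[N:5][S:6][CH2:3][C@H:7]2c2ccco2)cc1`. The step drawn here, read from left to right, is a 1,3-dipolar cycloaddition of a nitrile sulfide to an alkene. Partner A is `[S-:6][N+:5]#[C:1]c1ccccc1`, which bears C1, N5 and S6, and partner B is `[CH2:3]=[CH:7]c1ccco1`, which bears C3 and C7.

I read the drawing atom by atom. C1 carries the phenyl ring. C1 is triply bonded to N5, and N5 is joined to S6. N5 bears a formal plus charge and S6 a formal minus charge. C7 carries the furan ring and is doubly bonded to C3, the methylene end. Now the right-hand side. C1-C7 forms. S6-C3 forms. C1-N5 is drawn double there. C7-C3 drops to a single bond. The phenyl ring and the furan ring stay as drawn. The product has a five-membered ring. I commit to that much and move on.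

Next comes the forecaster's reasoning, in brief. The forecaster judged partner A to be a high-energy dipole. It reasoned that the soft sulfur and the fragile nitrogen-sulfur bond made it one. It expected partner B to be electron-rich. The forecaster concluded that the barrier above the complex would be low.

Then the distances. The forecaster reasoned that a carbon-sulfur bond was inherently long. It expected S6-C3 to stand at a greater distance than C1-C7 at the transition state. Then the position of the saddle point. The forecaster thought that trading a pi bond and a high-energy dipole for two new single bonds would release a great deal of energy. It concluded that the saddle point would be early. Both forming bonds should stand far from their final lengths.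

Now I go to the calculation, one question at a time. What shape has the path? The path has a single stage. Its saddle point carries a single imaginary frequency of 385i cm-1. Of the stretching of the two forming bonds in the imaginary mode, C1-C7 makes up 71%.

Which orbitals face each other? Partner A brings the HOMO of partner A at -5.7 eV at B3LYP-D3(BJ)/def2-SVP and the LUMO of partner A at -1.9 eV at B3LYP-D3(BJ)/def2-SVP. Partner B brings the HOMO of partner B at -5.9 eV at B3LYP-D3(BJ)/def2-SVP and the LUMO of partner B at -0.9 eV at B3LYP-D3(BJ)/def2-SVP. I cross them over. The gap from the HOMO of partner A to the LUMO of partner B at B3LYP-D3(BJ)/def2-SVP, 4.8 eV, is larger than the gap from the HOMO of partner B to the LUMO of partner A at B3LYP-D3(BJ)/def2-SVP, 3.9 eV.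

Now I need energies. Unless something else is named, an energy here is an electronic energy at ωB97M-V/def2-TZVP on geometries from B3LYP-D3(BJ)/def2-SVP in the gas phase and a barrier is counted from the complex of the two partners. What does it cost to bend each partner? The electronic distortion energy of partner A at B3LYP-D3(BJ)/def2-SVP in the gas phase, 18.5 kcal/mol, is larger than that of partner B, 7.1 kcal/mol. Against that cost stands an electronic interaction energy of -20.0 kcal/mol between the two distorted partners at the transition state at B3LYP-D3(BJ)/def2-SVP in the gas phase.

On to the height of the step. I note a barrier of 5.7 kcal/mol at B3LYP-D3(BJ)/def2-SVP in the gas phase, in electronic energy, above the separated molecules as a first figure. The one I am after is a barrier of 15.7 kcal/mol at ωB97M-V/def2-TZVP//B3LYP-D3(BJ)/def2-SVP in the gas phase, in electronic energy, above the complex of the two partners. The blind forecast of 11.5 kcal/mol for the barrier in electronic energy above the complex of the two partners at ωB97M-V/def2-TZVP//B3LYP-D3(BJ)/def2-SVP in the gas phase lies 4.2 kcal/mol under the calculated value. The whole step comes with a reaction energy of -40.3 kcal/mol at ωB97M-V/def2-TZVP//B3LYP-D3(BJ)/def2-SVP in the gas phase, in electronic energy, between the minima at the two ends of the path.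

Now the geometry. How far apart are the reacting atoms at the saddle point? I start with the carbon-carbon contact. The optimised structure has C1-C7 measuring 2.28 Å at the transition state. The forecast of 2.25 Å for C1-C7 is 0.03 Å shorter than the calculated value and counts as a hit. I go on to the carbon-sulfur contact. The same structure has S6-C3 measuring 2.51 Å. The forecast of 2.65 Å for S6-C3 is 0.14 Å longer than the calculated value and counts as a hit. Where do the new bonds end up? The closed ring has C1-C7 measuring 1.54 Å at the product end of the path and S6-C3 measuring 1.84 Å.

One more question remains, and for it I need a definition. By bond order is meant the Wiberg bond order in the IAO basis, by charge the IAO charge, at B3LYP-D3(BJ)/def2-SVP. How far have the bonds come? The forming bonds show a bond order of 0.27 for C1-C7 at the transition state and a bond order of 0.38 for S6-C3. The old multiple bonds show a bond order of 2.15 for C1-N5 and a bond order of 1.51 for C7-C3. In terms of progress, C1-C7 stands at 28% of its change in bond order. Likewise, S6-C3 stands at 39% of its change in bond order. On average the two forming bonds stand at 34% of their change in bond order. The saddle point has a synchronicity of 0.84 at the transition state. The blind forecast that the transition state would be early holds: the saddle point is early.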